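In the labelled reaction `c1ccc([C:3]2=[N:2][C@@H:9](C3CC3)[CH2:4]2)cc1>>c1ccc([C:3](/[N:2]=[CH:9]/C2CC2)=[CH2:4])cc1`, C4-C9 breaks; it is the one bond to be broken, and no bond has to be made between unbonded atoms. As drawn, from left to right, this step is a four-electron ring opening of a 1-azetine.

The reactant, `c1ccc([C:3]2=[N:2][C@@H:9](C3CC3)[CH2:4]2)cc1`, is a four-membered ring of N2, C3, C4 and C9. C3 and N2 are joined by a double bond, and the other three ring bonds, N2-C9, C4-C9 and C4-C3, are drawn single. C3 carries a phenyl group and no hydrogen. N2 carries no substituent and is bonded to its two ring neighbours alone. C4 is a methylene carbon with two hydrogens, and it stands between C3 and C9. C9 carries one hydrogen and a cyclopropyl group, and it is the one stereocentre of the molecule, drawn as a single configuration. The two substituents therefore stand on the two carbons that flank N2. Neither the phenyl ring nor the cyclopropyl ring holds a bond that changes.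

Of the four ring bonds, C4-C9 breaks, and the ring opens to a chain of the same four atoms. C3-N2 drops to a single bond. C4-C3 rises to a double bond. N2-C9 rises to a double bond.

New in the product, `[CH2:4]=[C:3](/[N:2]=[CH:9]/C1CC1)c1ccccc1`, are a terminal methylene end at C4 and a carbon-nitrogen double bond at C9, and C9 has ceased to be a stereocentre. C9 now bears its hydrogen and the cyclopropyl group, drawn as one double-bond isomer with C3 and the cyclopropyl group trans across N2-C9.

Counted from the reactant at its lowest located minimum; in this class one molecule passes through the saddle point; all at B3LYP-D3(BJ)/def2-SVP, geometries and harmonic frequencies too, as an ideal gas at 298.15 K and 1 atm. A Gibbs free energy of activation adds to the electronic barrier the changes in zero-point energy, thermal enthalpy and, times minus the temperature, entropy. A correction of -1.8 kcal/mol leads from 30.1 kcal/mol in electronic energy to 28.3 kcal/mol in free energy. 329 reactions of the class are counted: their median correction is -1.6 kcal/mol, and four of five run from -2.4 kcal/mol to -1.1 kcal/mol; here it lies inside that range. What to try on a further reaction of the class: take off 1.6 kcal/mol, allow a margin of 0.8 kcal/mol; at least four cases in five stayed inside that. What the median correction gives here, 28.5 kcal/mol, misses the computed 28.3 kcal/mol by 0.2 kcal/mol: inside the margin.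

How often such an estimate holds was counted on some computed cases of the class; for further cases it may hold less often.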